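`C[CH:8]([NH:7]C=O)[CH3:1]`

Notes to self on this one. The ring is four atoms, C1, H7, N7 and C8, and every bond on the list of changes is an edge of it.

The reaction as drawn: `C[CH:8]([NH:7]C=O)[CH3:1]>>[CH4:1].C/[CH:8]=[N:7]/C=O`.

On the left stands `C[CH:8]([CH3:1])[NH:7]C=O`. C8 is the central carbon: it carries a hydrogen of its own, the second methyl group, the methyl carbon C1, and N7. N7 starts with three single bonds, to H7, to C8 and to the formyl carbon. On the right stand `[CH4:1]` and `C/[CH:8]=[N:7]/C=O`. C1 now has four hydrogens, the former H7 among them, and N7 has a double bond to C8 and a single bond to the formyl carbon. C8 keeps its hydrogen and the second methyl group, and the formyl group stays on N7.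

Now round the ring, edge by edge. N7-H7 breaks. C1-C8 breaks. C1-H7 forms, so C1 leaves as methane and takes H7 from N7. C8-N7 rises to a double bond. That makes one bond formed, two broken and one changing its order.

What I want from the path: how high is the saddle point, where does the transition state lie in the bond changes, and do the bonds change together or one after the other?

For these notes, the level is B3LYP-D3(BJ)/def2-SVP in the gas phase and the energies are given in electronic energy, unless something else is named; a barrier is counted from the minimum at the reactant end of the path. Also, by bond order is meant the Wiberg bond order in the IAO basis.

Take the position of the saddle point, counted on the stretch where the bonds do their changing. Here the transition state comes at 35% of the stretch of the path in which the bonds change, and judged by how far the bond changes have come, the transition state is central.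

Next, the height of that saddle. The climb comes out as a 99.1 kcal/mol barrier in electronic energy above the minimum at the reactant end of the path at B3LYP-D3(BJ)/def2-SVP in the gas phase. Right beside it stands a 97.5 kcal/mol barrier in electronic energy above the minimum at the reactant end of the path at ωB97M-V/def2-TZVP//B3LYP-D3(BJ)/def2-SVP in the gas phase.

Now the sequence of the bonds. Along the path the bonds change in one stage. For the marks on that stretch, C1-H7 reaches half of its change at 45% of the stretch of the path in which the bonds change, N7-H7 reaches half of its change at 24% of that stretch, and C1-C8 reaches half of its change at 36% of that stretch.

How do the two breaking bonds stand against the new one at the saddle point? At the transition state, N7-H7 is further along than C1-H7, and At the transition state, C1-C8 is further along than C1-H7.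

Those are positions on a scale, so back to the molecule itself. The atoms to watch now are H7, which leaves N7 for C1, and C1, which leaves C8. 49% into the stretch of the path in which the bonds change, the electronic energy at B3LYP-D3(BJ)/def2-SVP in the gas phase stands at 91.8 kcal/mol above the minimum at the reactant end of the path; C1-H7 is 1.14 Å long (bond order 0.55), N7-H7 is 1.68 Å long (0.03), C1-C8 is 1.97 Å long (0.29).

One more look at those same three bonds, where the stretch closes. 100% into that stretch the energy stands at 54.0 kcal/mol; C1-H7 is 1.09 Å long (bond order 0.88), N7-H7 is 2.01 Å long (0.01), C1-C8 is 2.35 Å long (0.04). The point at 100% of that stretch is not the path's end: its energy stands 27.9 kcal/mol above the minimum at the product end of the path. The step carries a 26.1 kcal/mol reaction energy in electronic energy between the minima at the two ends of the path at B3LYP-D3(BJ)/def2-SVP in the gas phase.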